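Read the groups off the drawing: `CC(C)[C:9]1=[CH:3][C@@H:11]2[CH2:4][CH2:6][C@H:10]1[C:1](C#N)=[C:5]2C#N>>CC(C)[c:9]1[cH:3][cH:11][c:5](C#N)[c:1](C#N)[cH:10]1.[CH2:4]=[CH2:6]`. The step drawn here, read from left to right, is a retro-Diels-Alder loss of an alkene from a bicyclooctadiene to an arene. Each of C1 and C5 carries a cyano group, and these two carbons are joined by a double bond. C9 carries the isopropyl group and is joined by a double bond to C3, which bears one hydrogen. C10 and C11 are the bridgehead carbons, each with one hydrogen. C10 stands next to C9, with its isopropyl group, and next to C1, with its cyano group. C11 stands next to C3 and next to C5, with the second cyano group. The third bridge is the plain two-carbon link C4-C6, with two hydrogens on each carbon and no other group. Three two-atom bridges span C10 and C11, and every ring of the skeleton has six members.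

Two bonds break: C11-C4 and C10-C6, the two single bonds that tie the saturated bridge to the bridgeheads. C4 and C6 leave as ethylene, `[CH2:4]=[CH2:6]`, and C6-C4 rises to a double bond. The remaining six carbons make up the new benzene ring of `CC(C)[c:9]1[cH:3][cH:11][c:5](C#N)[c:1](C#N)[cH:10]1`. In that ring, C11-C3, C11-C5, C9-C10 and C10-C1 gain double-bond character, and C3-C9 and C1-C5, drawn double in the reactant, give up double-bond character. C10 and C11 each keep their hydrogen and now bear nothing beyond the ring.

Counted from the reactant at its lowest located minimum: electronic energies, gas phase, geometries from B3LYP-D3(BJ)/def2-SVP throughout. +6.0 kcal/mol: by so much this step's barrier moves from B3LYP-D3(BJ)/def2-SVP, 31.4 kcal/mol, to ωB97M-V/def2-TZVP, 37.4 kcal/mol. In its class, 78 steps computed alike, the same change comes to +6.8 kcal/mol in the median and to between +6.0 kcal/mol and +8.0 kcal/mol in eight of ten: this step lies at the lower edge of that span. For a next step of this class computed alike: add the class's median to the barrier at B3LYP-D3(BJ)/def2-SVP and allow for 1.2 kcal/mol: so near the sum came to the barrier at ωB97M-V/def2-TZVP in eight of ten or more of these steps. This step's own sum, 38.2 kcal/mol, misses its barrier at ωB97M-V/def2-TZVP by 0.8 kcal/mol: within the allowance.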